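How high is the barrier in this step, `COC(=O)[C:6]#[N+:5][N-:7]C.CCOC(=O)[C:9]#[CH:3]>>CCOC(=O)[c:9]1[c:6](C(=O)OC)[n:5][n:7](C)[cH:3]1`, and what does its transition state look like?

The forecaster thought of the five-membered ring at the end of the path and judged that the strong driving force toward it would make the transition state early. It expected both forming bonds to be still long at that point.

Let us now read slowly what it was looking at. As drawn, from left to right, this step is a 1,3-dipolar cycloaddition of a nitrile imine to an alkyne. Partner A is `C[N-:7][N+:5]#[C:6]C(=O)OC`, which bears N5, C6 and N7, and partner B is `[CH:3]#[C:9]C(=O)OCC`, which bears C3 and C9. In partner A the chain runs C6, N5, N7. C6 carries a methyl ester group, N5 has the positive formal charge, and N7 has the negative formal charge and a methyl group. In partner B, C9 carries an ethyl ester group and C3 carries a hydrogen, and these two carbons share a triple bond. Two bonds form, C6-C9 and N7-C3. The product ring runs C9, C6, N5, N7, C3 and back to C9, five atoms in all. C6 and C9 are neighbours in that ring, and each carries an ester group.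

How would those two contacts compare? The forecaster reasoned that the ester on partner B should make C3 the electrophilic end of the triple bond. It reasoned that the formally anionic N7 should be a strongly nucleophilic end of partner A. So the N7-C3 contact was expected to be the more advanced of the two and the shorter one. The forecaster argued that C6 should be a weaker nucleophile because its own ester would pull density away. It also expected the two esters meeting at C6-C9 to keep that bond noticeably long at the transition state. And the height of the climb? The forecaster judged both partners reactive. It reasoned that the two esters meeting at C6-C9 would raise the barrier somewhat.

With those expectations on the table, we can open the calculation. The setting, unless another is named: electronic energy, ωB97M-V/def2-TZVP//B3LYP-D3(BJ)/def2-SVP, the gas phase, with a barrier measured from the complex of the two partners. The path runs in one stage. The climb comes out as a 10.6 kcal/mol barrier above the complex of the two partners, in electronic energy at ωB97M-V/def2-TZVP//B3LYP-D3(BJ)/def2-SVP in the gas phase. The blind forecast of 11.0 kcal/mol for the barrier in electronic energy above the complex of the two partners at ωB97M-V/def2-TZVP//B3LYP-D3(BJ)/def2-SVP in the gas phase turned out 0.4 kcal/mol too high, which counts as a hit. The step as a whole comes with a -113.5 kcal/mol reaction energy between the minima at the two ends of the path, in electronic energy at ωB97M-V/def2-TZVP//B3LYP-D3(BJ)/def2-SVP in the gas phase.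

Let us look at the orbitals of the two partners next. Partner A has the HOMO of partner A at -6.5 eV at B3LYP-D3(BJ)/def2-SVP and the LUMO of partner A at -1.3 eV at B3LYP-D3(BJ)/def2-SVP. Partner B has the HOMO of partner B at -7.8 eV at B3LYP-D3(BJ)/def2-SVP and the LUMO of partner B at -1.4 eV at B3LYP-D3(BJ)/def2-SVP. Put side by side, the gap from the HOMO of partner A to the LUMO of partner B at B3LYP-D3(BJ)/def2-SVP, 5.2 eV, is smaller than the gap from the HOMO of partner B to the LUMO of partner A at B3LYP-D3(BJ)/def2-SVP, 6.5 eV.

Now the geometry of the saddle point, one contact at a time. The optimised structure has C6-C9 measuring 2.38 Å at the transition state. The forecast of 2.50 Å for C6-C9 turned out 0.12 Å too long, which counts as a hit. The same structure has N7-C3 measuring 2.37 Å. The forecast of 2.22 Å for N7-C3 turned out 0.15 Å too short, which counts as a hit. For scale, the finished ring has C6-C9 measuring 1.43 Å at the product end of the path and N7-C3 measuring 1.35 Å.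

Lengths are one measure, and bond orders are another. The charges are IAO charges and the bond orders are of Wiberg's kind, in the IAO basis, at B3LYP-D3(BJ)/def2-SVP. The bond order of C6-C9 at the transition state, 0.18, and that of N7-C3, 0.20, are about the same. Among the bonds already present in the partners, the saddle point has C9-C3 with a bond order of 2.61 at the transition state, C6-N5 with a bond order of 2.05 and N5-N7 with a bond order of 1.51. Partner A has given up 0.08 e of charge at the transition state, and partner B has taken up 0.08 e of charge at the transition state.

How far has each new bond come on its way? C6-C9 has covered 14% of the way to its product bond order at the transition state, and N7-C3 has covered 15% of the way to its product bond order. On average the two forming bonds stand at 15% of their change in bond order. At the transition state, N7-C3 and C6-C9 are about equally far along. As for the look of the transition state, the blind forecast that the transition state would be early holds: the saddle point is early.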